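`COC/[C:6](C)=[S+:5]/[O-:9].COC(=O)[CH:3]=[CH2:4]>>COC[C@@:6]1(C)[S:5][O:9][C@@H:3](C(=O)OC)[CH2:4]1`

`CCC/[C:6](C)=[S+:5]/[O-:9].COC(=O)[CH:3]=[CH2:4]>>CCC[C@:6]1(C)[S:5][O:9][C@H:3](C(=O)OC)[CH2:4]1`

Read from left to right, both reactions drawn here are of one class: each is a 1,3-dipolar cycloaddition of a sulfine (a thiocarbonyl oxide) to an alkene.

The alkene is the same in both reactions: methyl acrylate, whose C3 carries the ester group and whose C4 is a methylene end, joined to C3 by a double bond. The sulfine has one frame in both: C6 is double-bonded to S5, S5 is bonded to O9, the drawing places a positive formal charge on S5 and a negative one on O9, and C6 carries a methyl group. The bond changes are also common to the two reactions. C6-C4 forms and O9-C3 forms, so the two ends of the sulfine's three-atom unit add across the alkene. C6-S5 drops to a single bond, and C4-C3 drops to a single bond. No connection between atoms is lost as drawn. The one group that is changed is the other substituent on C6: the methoxymethyl member has a methylene carbon bearing a methoxy group there, and the propyl member has an unbranched chain of three carbons. That group sits directly on C6, an atom that gains a bond. Each product is a neutral five-membered ring running C6, S5, O9, C3, C4 and back to C6. The ester group stands on C3, and the methyl group and the varied group stand on C6; C3 and C6 are stereocentres as drawn.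

Gaps of 1.0 kcal/mol or less are left uncalled; the geometries come from B3LYP-D3(BJ)/def2-SVP for both levels; both members' barriers are counted from the separated molecules; all barriers here are electronic energies in the gas phase.

The methoxymethyl member comes to a barrier of 6.3 kcal/mol at B3LYP-D3(BJ)/def2-SVP, the propyl member to one of 8.0 kcal/mol: the methoxymethyl member has the lower barrier, by 1.7 kcal/mol.

For the methoxymethyl member the barrier at ωB97M-V/def2-TZVP is 18.8 kcal/mol, for the propyl member it is 19.1 kcal/mol; at 0.3 kcal/mol apart the two are too close to call.

The change from B3LYP-D3(BJ)/def2-SVP to ωB97M-V/def2-TZVP moves the methoxymethyl member's barrier by +12.5 kcal/mol and the propyl member's by +11.1 kcal/mol: the gap (the propyl member's barrier less the methoxymethyl member's) goes from +1.7 kcal/mol to +0.3 kcal/mol and so moves by 1.4 kcal/mol.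

Taking the counted pairs of the class together, 450 pairs of 356 reactions, 11.6 kcal/mol is the median size of a barrier's move and 0.7 kcal/mol that of a gap's; eight of ten gaps move by 1.2 kcal/mol or less; the order that is called at B3LYP-D3(BJ)/def2-SVP, in 302 pairs, stands at ωB97M-V/def2-TZVP in 254, is turned round in none and is too close to call in 48; the class's count takes in this pair too.

As for a further pair of this class, the gap at ωB97M-V/def2-TZVP is estimated as the gap at B3LYP-D3(BJ)/def2-SVP, plus or minus 1.2 kcal/mol in eight cases of ten; a single barrier is another matter: its median move, 11.6 kcal/mol, is at least twice the gap's, 0.7 kcal/mol; these numbers are on the change of level alone, not on how true either level is.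

The gap of this pair moves by 1.4 kcal/mol, which lies beyond the 1.2 kcal/mol that covers eight cases of ten; the pair's order, called at B3LYP-D3(BJ)/def2-SVP, comes too close to call at ωB97M-V/def2-TZVP.

How often such an estimate holds was counted on some computed cases of the class; for further cases it may hold less often.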